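In `Br[C:8]#[N+:9][O-:4].COC(=O)[C:6](NC(C)=O)=[CH2:7]>>COC(=O)[C@@:6]1(NC(C)=O)[O:4][N:9]=[C:8](Br)[CH2:7]1`, which bonds have to be made and broken among C8, N9, O4, C6 and C7?

As drawn, from left to right, this step is a 1,3-dipolar cycloaddition of a nitrile oxide to an alkene.

What is each molecule? The first partner is a nitrile oxide that carries bromine. C8 bears the bromine and is triply bonded to N9. N9 carries a formal positive charge and is bonded to O4, which carries a formal negative charge. The second partner is an alkene with two unlike ends. C6 bears a methyl ester group and an acetamido group, attached through its nitrogen, while C7 is a bare methylene end. The two carbons are joined by a double bond.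

Which bonds are new? Two bonds form, and each joins an atom of one molecule to an atom of the other. C8-C7 links the carbon of the nitrile oxide to the methylene end. O4-C6 links the oxygen of the nitrile oxide to the alkene carbon that bears both groups.

What happens to the bonds already present? Nothing breaks as drawn. C8-N9 drops to a double bond, and C7-C6 drops to a single bond. O4 and N9 are drawn singly linked on both sides. None of the bonds inside the ester group or the acetamido group changes.

What is new in the product? A ring now runs through O4, N9, C8, C7 and C6, and the formal charges are gone. C6 bears O4, C7 and both of its groups, and it is drawn with one configuration. C8 keeps its bromine.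

Both barriers are electronic energies in the gas phase, counted from the complex of the two partners, on geometries from B3LYP-D3(BJ)/def2-SVP. The two molecules first bind to a complex that lies 7.9 kcal/mol below them at B3LYP-D3(BJ)/def2-SVP; from the separated molecules the saddle point stands at 0.3 kcal/mol: the barriers here count from the complex, where the climb starts. Keep basis-set superposition in mind: with a double-zeta basis, partners that sit close use each other's basis functions, so the complex and the saddle point both come out a few kcal/mol too low relative to the separated molecules.

At B3LYP-D3(BJ)/def2-SVP this step's barrier is 8.2 kcal/mol, at ωB97M-V/def2-TZVP 12.4 kcal/mol: a move by +4.2 kcal/mol. For that change the class's median is +2.7 kcal/mol over 1,474 steps computed alike; eight of ten lie between +1.7 kcal/mol and +3.5 kcal/mol; this step lies over the upper end of that span. What to allow for on a next step of this class computed alike: 1.0 kcal/mol around the barrier at B3LYP-D3(BJ)/def2-SVP with the class's median added, as in eight of ten or more of these steps. This step's own sum, 10.9 kcal/mol, misses its barrier at ωB97M-V/def2-TZVP by 1.5 kcal/mol: more than the allowance; taken as it is, the barrier at B3LYP-D3(BJ)/def2-SVP misses that at ωB97M-V/def2-TZVP by 4.2 kcal/mol; this step is one of the 1,474 steps counted.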